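Which bonds have to be made and which have to be broken in the step `[BH3-:3][NH3+:8].C[C:2](C)=[N:9]c1cc(F)cc(F)c1>>[BH2:3][NH2:8].C[CH:2](C)[NH:9]c1cc(F)cc(F)c1`?

The step drawn here, read from left to right, is a transfer of two hydrogens from an amine borane to an imine.

The bonds to be made are H8-N9 and H3-C2, and the bonds to be broken are H8-N8 and B3-H3. In the same step C2-N9 drops to a single bond.

The amine borane `[BH3-:3][NH3+:8]` is a molecule of one boron and one nitrogen, with B3 bonded directly to N8. B3 bears three hydrogens, H3 among them, and a formal negative charge. N8 bears three hydrogens, H8 among them, and a formal positive charge. This molecule holds no carbon.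

The imine `C[C:2](C)=[N:9]c1cc(F)cc(F)c1` has its double bond between C2 and N9. C2 bears two methyl groups and no hydrogen. N9 bears no hydrogen either: its substituent is a benzene ring of six carbons, joined to N9 through one ring carbon. Two fluorine atoms stand on that ring, each meta to the ring carbon that bears N9. The two ortho positions and the position between the fluorines carry hydrogen. Neither the methyl groups nor the ring have a bond among those that change.

In the product `C[CH:2](C)[NH:9]c1cc(F)cc(F)c1`, C2 now bears the former H3, the two methyl groups and N9, while N9 bears the former H8, C2 and the ring. The other product, `[BH2:3][NH2:8]`, has B3 still bonded to N8, two hydrogens on each of these atoms and no formal charge on either.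

Both barriers count from the separated molecules, at B3LYP-D3(BJ)/def2-SVP in the gas phase, with geometries and harmonic frequencies of that level; in this class two molecules meet at the saddle point.

Added here is the change in zero-point energy, the energy that a molecule's vibrations keep even at absolute zero.

5.4 kcal/mol in electronic energy, 4.5 kcal/mol with zero-point energy: a correction of -0.9 kcal/mol.

49 reactions of the class are counted: their median correction is -1.3 kcal/mol, and four of five run from -1.9 kcal/mol to -0.8 kcal/mol.

Taking 1.3 kcal/mol off the electronic barrier of each of these reactions gave the one with zero-point energy to within 0.6 kcal/mol in at least four cases in five: the margin to keep.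

Here: 5.4 kcal/mol less 1.3 kcal/mol leaves 4.1 kcal/mol, against 4.5 kcal/mol computed: 0.4 kcal/mol apart, inside the margin. This step's electronic barrier is better taken from ωB97M-V/def2-TZVP, which on the same geometries gives 12.7 kcal/mol.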